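On seeing `CON(C)C(N)=O` set beside `C[N+](C)([O-])C(N)=O`, the forecaster thought of a methyl group that would slide from oxygen to the neighbouring nitrogen. The drawn structures allow that much to be read directly. In the labelled reaction `C[N:6]([O:2][CH3:3])[C:5](N)=O>>C[N+:6]([O-:2])([C:5](N)=O)[CH3:3]` the methyl carbon C3 is attached to O2, and O2 is attached to N6. N6 also carries a second methyl group and the carbonyl carbon C5, which bears an amino group. In the product C3 is bonded to N6, which now has four substituents and a formal positive charge, while O2 keeps only its bond to N6 and has a formal negative charge. The C3-O2 bond breaks. The C3-N6 bond forms. The bond between N6 and O2 is drawn single on both sides.

The forecaster reasoned that a neutral ether of this kind should be the more stable partner and that the charge-separated product should lie above it. It reasoned further that the lone pair on N6 would be tied up with the neighbouring carbonyl group, so that the nitrogen would be a poor donor and the positive nitrogen of the product would be destabilised. From this the forecaster concluded that the transition state should come late and should look like the product. The forecaster pictured C3 perched over the bond between nitrogen and oxygen, partly bonded to both ends. Such a shift was expected to be costly in either direction, and the climb toward the less stable side was expected to add to the cost. For the geometry the forecaster inferred that the new bond to N6 would be the shorter of the two and that the bond to O2 would be the longer, with C3 bridging unevenly.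

The optimised saddle point can now be taken item by item, beginning with its geometry. It is characterised by a single imaginary frequency of 932i cm-1. The bond that is made has C3-N6 at 1.81 Å at the transition state, and it ends as C3-N6 at 1.49 Å at the product end of the path. On this distance, the blind forecast of 1.95 Å for C3-N6 at the transition state is 0.14 Å longer than the calculated value and counts as a hit. The bond that is given up starts as C3-O2 at 1.42 Å at the reactant end of the path, and the saddle point has C3-O2 at 1.88 Å at the transition state. The forecast of 2.05 Å for C3-O2 is 0.17 Å longer than the calculated value.

Distances alone leave open how the bonding is shared out, and for that a convention is needed: charges are IAO charges and bond orders are Wiberg bond orders in the IAO basis, at B3LYP-D3(BJ)/def2-SVP. The saddle point shows C3-N6 with a bond order of 0.49 at the transition state and C3-O2 with a bond order of 0.39. The link to the carbonyl carbon appears as N6-C5 with a bond order of 0.95. Expressed as progress, C3-N6 has covered 52% of the way to its product bond order, and C3-O2 has covered 62% of the way to its product bond order. In the calculation, on average the two forming and breaking bonds stand at 57% of their change in bond order, and along the path the bonds change in one stage. The motion at the saddle point involves both bonds: of the stretching of the two forming and breaking bonds in the imaginary mode, C3-N6 makes up 53%. The charges tell where the electrons go while C3 is in transit. Oxygen carries -0.31 e on O2 at the reactant end of the path and -0.56 e on O2 at the transition state. Nitrogen has -0.07 e on N6 at the reactant end of the path and 0.04 e on N6 at the transition state. The migrating carbon itself has -0.17 e on C3 at the reactant end of the path and -0.14 e on C3 at the transition state. Regarding the place of the saddle point along the path, the blind forecast that the transition state would be late does not hold: the transition state is central.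

What remains is the energy, and here too a convention comes before the numbers: the level is ωB97M-V/def2-TZVP//B3LYP-D3(BJ)/def2-SVP in the gas phase and the energies are given in electronic energy, unless something else is named; a barrier is counted from the minimum at the reactant end of the path. The two minima are separated by a reaction energy of 13.3 kcal/mol in electronic energy between the minima at the two ends of the path at ωB97M-V/def2-TZVP//B3LYP-D3(BJ)/def2-SVP in the gas phase. For the height of the saddle point the geometry level itself yields a barrier of 73.6 kcal/mol in electronic energy above the minimum at the reactant end of the path at B3LYP-D3(BJ)/def2-SVP in the gas phase. A second functional on the same geometries returns a barrier of 75.0 kcal/mol in electronic energy above the minimum at the reactant end of the path at M06-2X/def2-TZVP//B3LYP-D3(BJ)/def2-SVP in the gas phase. The reference treatment of this text arrives at a barrier of 72.3 kcal/mol in electronic energy above the minimum at the reactant end of the path at ωB97M-V/def2-TZVP//B3LYP-D3(BJ)/def2-SVP in the gas phase. Against that number, the blind forecast of 58.0 kcal/mol for the barrier in electronic energy above the minimum at the reactant end of the path at ωB97M-V/def2-TZVP//B3LYP-D3(BJ)/def2-SVP in the gas phase lies 14.3 kcal/mol under the calculated value.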